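`c1ccc([N+:1](=[CH2:3])[O-:4])cc1.CC[C:8]#[CH:6]>>CC[C:8]1=[CH:6][O:4][N:1](c2ccccc2)[CH2:3]1`

`c1ccc([N+:1](=[CH2:3])[O-:4])cc1.CS[C:8]#[CH:6]>>CS[C:8]1=[CH:6][O:4][N:1](c2ccccc2)[CH2:3]1`

The pair shown is made of two reactions of a single class: from left to right as drawn, a 1,3-dipolar cycloaddition of a nitrone to an alkyne each time.

The ethyl member and the methylthio member differ in one group, the substituent on C8: an ethyl group, bonded through carbon, in the ethyl member, and a methylthio group, bonded through sulfur, in the methylthio member. On the left-hand side of each reaction stand two molecules. One is the same nitrone in both members, with a phenyl ring on N1, a double bond from N1 to the methylene carbon C3, a positive formal charge on N1 and a negative formal charge on O4. The other is a terminal alkyne, with a triple bond between C6, which carries hydrogen, and C8, which carries the changed group. On the right-hand side of each reaction stands one molecule, free of formal charges, with a five-membered ring of N1, C3, C8, C6 and O4. Two bonds are new on that side: C3-C8 forms and O4-C6 forms. C3-N1 drops to a single bond. C8-C6 is a double bond there, in place of the triple bond. On both sides the changed group is bonded directly to C8, an atom whose bonds change: an alkyne carbon on the left-hand side, a ring carbon on the right-hand side.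

Two reaction energies within 1.0 kcal/mol of each other are too close to call; otherwise the more negative one is named as the lower; the structures of reactants and products were optimised once, at B3LYP-D3(BJ)/def2-SVP, and their harmonic frequencies come from that level too; for both members the reaction energy is taken between the separate, relaxed molecules of the two sides, right-hand side less left-hand side; the four reaction energies are computed at B3LYP-D3(BJ)/def2-SVP for the gas phase; in the free energies the temperature is 298.15 K and each molecule is an ideal gas at 1 atm; two molecules end as one in both reactions: translation and rotation are given up for vibration, a loss of entropy that the free energy counts and the electronic energy does not.

In electronic energy the ethyl member shows a reaction energy of -53.5 kcal/mol, the methylthio member one of -54.7 kcal/mol; the methylthio member's reaction energy is the lower of the two, by 1.2 kcal/mol.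

For the reaction energy in free energy the calculation returns -36.7 kcal/mol for the ethyl member and -38.0 kcal/mol for the methylthio member; the difference comes to 1.3 kcal/mol, and the lower value belongs to the methylthio member.

The difference, the methylthio member's reaction energy less the ethyl member's, is what a formal exchange would cost or give: the methylthio member's reaction forwards together with the ethyl member's backwards.

The shifts from electronic energy to free energy are +16.8 kcal/mol (the ethyl member) and +16.7 kcal/mol (the methylthio member); the difference reads -1.2 kcal/mol in electronic energy and -1.3 kcal/mol in free energy and so changes by 0.1 kcal/mol.

The count for this class covers 299 pairs built from 305 reactions: this change of the kind of energy shifts a reaction energy by 16.8 kcal/mol and the difference within a pair by 0.5 kcal/mol, median sizes; in eight pairs out of ten the difference changes by at most 1.1 kcal/mol; for the 191 pairs that can be ranked in electronic energy, the ranking in free energy is the same in 175, reversed in none and too close to call in 16; that count includes this pair.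

If the pair is a new one of this class, the difference in free energy can be put equal to the one in electronic energy, a rule that is off by 1.1 kcal/mol or less eight times out of ten; in 175 of the 191 ranked pairs the lower member stays the same; single reaction energies are shifted at least twice as much, 16.8 kcal/mol against 0.5 kcal/mol in the median; what is measured is the change of the kind of energy, not the error of the harmonic treatment.

Held against that rule, this pair's difference changes by 0.1 kcal/mol, within the rule's 1.1 kcal/mol; and the methylthio member keeps the lower reaction energy from electronic energy to free energy.

How often such an estimate holds was counted on some computed cases of the class; for further cases it may hold less often.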